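Two double bonds in one ring, and they are to join across it. That was the forecaster's first thought, and I start there too. I write the reactant down as `C[C:9]1=[CH:2]O[C:3](N)=[CH:5]C1`. It is a six-membered ring with one oxygen. C9 carries a methyl group and is doubly bonded to C2. C3 carries the amino group and is doubly bonded to C5. The oxygen links C2 and C3. A methylene links C9 and C5.

Now the product, `C[C@:9]12C[C@H:5]1[C@@:3]1(N)O[C@H:2]12`. C3-C2 forms. C9-C5 forms. C3-C5 drops to a single bond. C9-C2 drops to a single bond. I commit to that list and move on. The oxygen now spans the new bond between C2 and C3, so a three-membered ring with oxygen closes. The methylene spans the new bond between C9 and C5, so a three-membered carbon ring closes as well. C2, C3, C5 and C9 make up a four-membered ring in the middle.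

What did the forecaster make of this? The forecaster reasoned that three small rings sharing edges would make the product costly, so the step should run strongly upward in energy. It reasoned that a thermal face-to-face closure of two double bonds would find no easy orbital pathway on the ground-state surface. The barrier should therefore stand above those of ordinary pericyclic steps, in the forecaster's view near the price of breaking a pi bond homolytically. The forecaster thought that the amino and methyl groups would polarise their double bonds. C3 was thought to be the electrophilic carbon and C2, mistakenly, its nucleophilic partner (the ring oxygen makes C9 the nucleophilic end of the C9-C2 double bond). From this the forecaster expected C3-C2 to close first and C9-C5 to be the longer contact at the saddle point. The forecaster argued that a costly product and a saddle point already carrying the fused rings should mean a late transition state. Both new bonds were expected to be inside contact range but still short of their final lengths.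

Now I go through the computed structure. I begin with geometry. At the saddle point the reacting atoms form a ring of four atoms. The optimised structure has a C3-C2 distance of 1.67 Å at the transition state. On this bond, the forecast of 2.05 Å for C3-C2 is 0.38 Å longer than the calculated value. For reference, the same pair ends at a C3-C2 distance of 1.47 Å at the product end of the path.

Next the other new bond. The saddle point shows a C9-C5 distance of 2.12 Å at the transition state. The forecast of 2.20 Å for C9-C5 is 0.08 Å longer than the calculated value and counts as a hit. This pair ends at a C9-C5 distance of 1.52 Å at the product end of the path.

I want the motion at the top. The structure has a single imaginary frequency of 1053i cm-1. Within that mode, of the stretching of the two forming bonds in the imaginary mode, C3-C2 makes up 86%.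

Now I need an energy, and I fix the convention before I read one: the level is ωB97M-V/def2-TZVP//B3LYP-D3(BJ)/def2-SVP in the gas phase and the energies are given in electronic energy, unless something else is named; a barrier is counted from the minimum at the reactant end of the path. What does the product cost? The calculation gives a 56.9 kcal/mol reaction energy in electronic energy between the minima at the two ends of the path at ωB97M-V/def2-TZVP//B3LYP-D3(BJ)/def2-SVP in the gas phase. How high is the climb? It comes out as a barrier of 97.4 kcal/mol in electronic energy above the minimum at the reactant end of the path at ωB97M-V/def2-TZVP//B3LYP-D3(BJ)/def2-SVP in the gas phase. Set against that number, the blind forecast of 72.0 kcal/mol for the barrier in electronic energy above the minimum at the reactant end of the path at ωB97M-V/def2-TZVP//B3LYP-D3(BJ)/def2-SVP in the gas phase lies 25.4 kcal/mol under the calculated value.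

One question is left: where on the path does the saddle point sit? I need a measure for that. A word on terms: by bond order is meant the Wiberg bond order in the IAO basis, by charge the IAO charge, at B3LYP-D3(BJ)/def2-SVP. Bond by bond, C3-C2 stands at 57% of its change in bond order at the transition state, and C9-C5 stands at 38% of its change in bond order. The two former double bonds show a bond order of 1.00 for C3-C5 and a bond order of 1.14 for C9-C2. As a mean, the two forming bonds have made 48% of their change in bond order on average. As to the shape of the path, the path runs in one stage. On the position, the blind forecast that the transition state would be late does not hold: the saddle point is central.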